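`C[C:1](C)=[S+:5][O-:8].N#Cc1cccc([C:9]#[CH:3])c1`

Which bonds have to be made, and which broken? Look for C1-C3 and O8-C9 in this drawing: `C[C:1](C)=[S+:5][O-:8].N#Cc1cccc([C:9]#[CH:3])c1>>C[C:1]1(C)[S:5][O:8][C:9](c2cccc(C#N)c2)=[CH:3]1`. As drawn, from left to right, this step is a 1,3-dipolar cycloaddition of a sulfine (a thiocarbonyl oxide) to an alkyne.

Those two pairs give you the new bonds on the product side: C1-C3 forms, and O8-C9 forms. And what is gone? No bond breaks outright as drawn, but C1-S5 drops to a single bond, and C3-C9 goes from a triple bond to a double bond.

Now take the molecules in turn. You have two on the left. In the sulfine, C1 carries two methyl groups and a double bond to S5; S5 has a formal positive charge, and O8, bonded to S5, has a formal negative charge. Its two reacting ends are C1 and O8, with S5 between them. The alkyne is a terminal one: C3 carries a hydrogen, and C9 carries a benzene ring. That ring has a cyano group meta to the alkyne.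

Which alkyne carbon bonds to which end? O8 bonds to C9, the carbon with the benzene ring, and C1 bonds to C3, the carbon with the hydrogen.

And on the right? You have one molecule, with no formal charges. Its new ring has five atoms: start at C1 and you meet S5, O8, C9 and C3, and C3 closes back on C1. C1 now has four single bonds, to its two methyl carbons, to S5 and to C3.

The geometries come from B3LYP-D3(BJ)/def2-SVP and stay the same at both levels; each reaction energy is taken between the separate, relaxed molecules of the two sides; the energies are electronic, in the gas phase. At B3LYP/def2-SVP this step's reaction energy is -53.2 kcal/mol; at B3LYP-D3(BJ)/def2-SVP it is -60.4 kcal/mol: a shift of -7.2 kcal/mol. In this class, with 679 steps counted, the median shift is -8.7 kcal/mol, with eight of ten between -10.6 kcal/mol and -6.5 kcal/mol; among those counted, this step lies inside that span. Given a further step of the class, its reaction energy at B3LYP/def2-SVP less 8.7 kcal/mol stands for the one at B3LYP-D3(BJ)/def2-SVP, with a margin of 2.2 kcal/mol (how far the span above reaches from its median); the margin is on the shift between the two levels alone, not on how accurate either level is. For this step the rule yields -53.2 kcal/mol less 8.7 kcal/mol, that is -61.9 kcal/mol; the calculation at B3LYP-D3(BJ)/def2-SVP has -60.4 kcal/mol, 1.5 kcal/mol away, inside the margin. Oxidised sulfur needs a larger basis than def2-SVP. With the geometries unchanged, a better level, ωB97M-V/def2-TZVP, gives this step a reaction energy of -49.1 kcal/mol.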